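What happens to the bonds in `c1ccc([C:5]#[N+:7][S-:6])cc1.CO[CH:4]=[CH2:1]>>CO[C@@H:4]1[S:6][N:7]=[C:5](c2ccccc2)[CH2:1]1`, and how high is the barrier of this step?

Let us take the bonds one at a time. Two bonds form, C5-C1 and S6-C4, and none is marked to break outright. Two others change their order: C5-N7 drops from a triple to a double bond, and C1-C4 drops to a single bond. All four changes belong to the same step.

Now read the two partners. In the first, a phenyl ring stands on C5, C5 is tied to N7, and N7 is tied to S6, so the part that reacts is a chain of three atoms with C5 and S6 at its ends. As drawn, N7 carries a formal positive charge and S6 a formal negative one. In the second partner, C1 is a methylene end and C4 carries one hydrogen and a methoxy group. Each end of the chain takes one of these two carbons: C5 joins C1, and S6 joins C4.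

Count the neighbours and you can follow the change. C5 has two neighbours in the reactant and three in the product, while N7 keeps the same two, C5 and S6. No hydrogen moves: C1 is a methylene carbon on both sides, and C4 keeps its one hydrogen. Walk from C4 to S6, on to N7, to C5, to C1 and back to C4, and you have gone round the product's ring. That ring has five atoms: one sulfur, one nitrogen and three carbons. The formal charges of the drawn reactant are gone from the drawn product, where the phenyl ring stands on C5 and the methoxy group on C4.

How high is the barrier on the way to that ring?

Each number in a solvent rests on single points at the gas-phase geometries, in electronic energy at B3LYP-D3(BJ)/def2-SVP, and is set against the gas phase; the barrier is counted from the complex of the two partners; up to 0.5 kcal/mol counts as about the same.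

The calculation arrives at a barrier of 11.7 kcal/mol in the gas phase for this step.

The saddle point in question lies on the path that joins C5 to C1 and S6 to C4.

The conductor-like model lowers the barrier by 0.5 kcal/mol in acetonitrile and lowers it by 0.3 kcal/mol in toluene: both count as about the same as in the gas phase.

SMD lowers the barrier by 0.6 kcal/mol in acetonitrile and lowers it by 0.2 kcal/mol in toluene: the second counts as about the same as in the gas phase.

For each solvent the two continuum models, the conductor-like one and SMD, give barriers within 0.5 kcal/mol of each other.

Charges are IAO charges.

The labelled atoms are C1, the methylene carbon, C4, the carbon with the methoxy group, C5, the carbon with the phenyl ring, N7, the nitrogen, and S6, the sulfur; at them C5-C1 and S6-C4 form, C5-N7 drops to a double bond and C1-C4 drops to a single bond.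

The labelled atoms bear about as much charge, whatever its sign, at the transition state as at the reactant end of the path.

In every 100 steps computed alike whose labelled atoms bear about as much charge, signs aside, at the transition state, acetonitrile in the conductor-like model lowers the barrier in 51, raises it in 16 and leaves it about the same in 33: this step belongs to the 33 with about the same barrier; in SMD acetonitrile lowers this step's barrier.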